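The structures are drawn as `O=c1o[cH:8][cH:5][cH:1][c:9]1Cl.c1ccc([C:6]#[CH:3])nc1>>O=C1O[C@H:8]2[CH:5]=[CH:1][C@:9]1(Cl)[CH:3]=[C:6]2c1ccccn1`. The first reactant is a six-membered ring that holds one ring oxygen and a carbonyl group. In it, C9 carries the chlorine and stands next to the carbonyl carbon, while C8 carries a hydrogen and is bonded to the ring oxygen. In the second reactant, C6 carries the pyridine ring, attached at the carbon next to the nitrogen, and C3 is the terminal alkyne carbon with its hydrogen. Two bonds form, C9-C3 and C8-C6. C1-C5 rises to a double bond, C3-C6 drops from a triple to a double bond, and C5-C8 and C9-C1 drop to single bonds. The step drawn here, read from left to right, is a Diels-Alder reaction of a 2-pyrone with an alkyne.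

From the structures the forecaster reasoned that the ring would be an unreactive diene. It thought that breaking the ring's delocalization would cost energy at the transition state. A terminal alkyne should be a poorer partner than an alkene, and the forecaster judged the pyridyl group to be only modestly activating. For the reaction energy the forecaster reasoned that two pi bonds becoming sigma bonds should release energy. It expected the bridged bicyclic product to give back part of that gain. It also expected the stabilization of the ring to stay lost until a later loss of carbon dioxide.

The energies come next. Barriers are counted from the separated molecules; unless something else is named they are given in electronic energy, in the gas phase, at ωB97M-V/def2-TZVP//B3LYP-D3(BJ)/def2-SVP. The calculation finds a barrier of 18.7 kcal/mol in electronic energy above the separated molecules at ωB97M-V/def2-TZVP//B3LYP-D3(BJ)/def2-SVP in the gas phase. On the height of the saddle point, the blind forecast of 27.0 kcal/mol for the barrier in electronic energy above the separated molecules at ωB97M-V/def2-TZVP//B3LYP-D3(BJ)/def2-SVP in the gas phase came out 8.3 kcal/mol too high.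

With zero-point energy included, the saddle point has a barrier of 19.4 kcal/mol in electronic energy with zero-point energy above the separated molecules at ωB97M-V/def2-TZVP//B3LYP-D3(BJ)/def2-SVP in the gas phase. The enthalpy comes out as a barrier of 19.0 kcal/mol in enthalpy above the separated molecules at ωB97M-V/def2-TZVP//B3LYP-D3(BJ)/def2-SVP in the gas phase.

The free energy of activation is the free-energy difference between the transition state and its starting point, and it is the quantity that enters the rate constant. The harmonic treatment comes to a barrier of 32.2 kcal/mol in free energy (harmonic, 1 atm) above the separated molecules at ωB97M-V/def2-TZVP//B3LYP-D3(BJ)/def2-SVP in the gas phase. Treating the low modes after Grimme gives a barrier of 33.4 kcal/mol in free energy (low modes after Grimme, 1 atm) above the separated molecules at ωB97M-V/def2-TZVP//B3LYP-D3(BJ)/def2-SVP in the gas phase. The molar standard state, with harmonic modes, brings a barrier of 30.3 kcal/mol in free energy (harmonic, 1 M) above the separated molecules at ωB97M-V/def2-TZVP//B3LYP-D3(BJ)/def2-SVP in the gas phase. With the low modes after Grimme, the same standard state brings a barrier of 31.5 kcal/mol in free energy (low modes after Grimme, 1 M) above the separated molecules at ωB97M-V/def2-TZVP//B3LYP-D3(BJ)/def2-SVP in the gas phase.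

The count has a second possible start, the complex that the two partners form. Counted from the complex of the two partners the barrier in electronic energy at B3LYP-D3(BJ)/def2-SVP in the gas phase is 8.1 kcal/mol higher than counted from the separated molecules. Keep basis-set superposition in mind: with a double-zeta basis, partners that sit close use each other's basis functions, so the complex and the saddle point both come out a few kcal/mol too low relative to the separated molecules. Counted from that complex, the saddle point has a barrier of 24.4 kcal/mol in electronic energy above the complex of the two partners at ωB97M-V/def2-TZVP//B3LYP-D3(BJ)/def2-SVP in the gas phase. The free energy from the same start, with low modes after Grimme, shows a barrier of 26.3 kcal/mol in free energy (low modes after Grimme, 1 M) above the complex of the two partners at ωB97M-V/def2-TZVP//B3LYP-D3(BJ)/def2-SVP in the gas phase.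

The step shows a reaction energy of -42.6 kcal/mol in electronic energy between the separate, relaxed molecules of the two sides at ωB97M-V/def2-TZVP//B3LYP-D3(BJ)/def2-SVP in the gas phase. The blind forecast of -15.0 kcal/mol for the reaction energy in electronic energy between the separate, relaxed molecules of the two sides at ωB97M-V/def2-TZVP//B3LYP-D3(BJ)/def2-SVP in the gas phase came out 27.6 kcal/mol too high. The path shows a reaction energy of -36.8 kcal/mol in electronic energy between the minima at the two ends of the path at ωB97M-V/def2-TZVP//B3LYP-D3(BJ)/def2-SVP in the gas phase. The same path shows a reaction energy of -32.6 kcal/mol in electronic energy between the minima at the two ends of the path at B3LYP-D3(BJ)/def2-SVP in the gas phase.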